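`C[C:2](C)=[C:8](N)[N:4]=[CH2:1]`

Which bonds have to be made and which broken among C1, C2, N4 and C8 in `C[C:2](C)=[C:8](N)[N:4]=[CH2:1]>>C[C:2]1(C)[CH2:1][N:4]=[C:8]1N`? The steps of one class all share one pattern of changing bonds between the same elements; in this step a carbon-carbon bond forms, a carbon-nitrogen single bond becomes a double bond, a carbon-carbon double bond becomes a single bond and a carbon-nitrogen double bond becomes a single bond; the members are steps that start from one molecule, taken from a public data set and computed anew. In the steps of one class the same bonds change and the same ones share an atom; the members have at most 10 non-hydrogen atoms.

What do you have at the start? The reactant `[CH2:1]=[N:4][C:8](N)=[C:2](C)C` is an open chain of four heavy atoms: a methylene end, C1, is double-bonded to N4, N4 is singly bonded to C8, and C8 is double-bonded to C2. What else sits on those atoms? C8 carries an amino group and C2 carries two methyl groups; C1 has two hydrogens and N4 has none. Now go through the changes. C2-C1 forms, joining the two ends of the chain. C8-N4 rises to a double bond. C8-C2 drops to a single bond, and C1-N4 drops to a single bond. So what about breaking? No bond is broken outright: two of the bonds you started with lose a share of their order and stay in place. At the saddle point the reacting atoms form a ring of four atoms. What do you end up with? The product `C[C:2]1(C)[CH2:1][N:4]=[C:8]1N` is a four-membered ring closed by the new carbon-carbon bond, where C2 now bears C1, C8 and both methyl groups.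

Both barriers are electronic energies in the gas phase, counted from the minimum at the reactant end of the path, on geometries from B3LYP-D3(BJ)/def2-SVP. 32.4 kcal/mol at B3LYP-D3(BJ)/def2-SVP, 33.3 kcal/mol at ωB97M-V/def2-TZVP: this step's barrier moves by +0.9 kcal/mol between the two. Its class, 289 steps computed alike, has a median of -0.8 kcal/mol for that change, with eight of ten from -3.4 kcal/mol to +0.7 kcal/mol: this step lies over the upper end of that span. Here the allowance outweighs the class's median move, -0.8 kcal/mol; the barrier at ωB97M-V/def2-TZVP of a next step computed alike is estimated by its barrier at B3LYP-D3(BJ)/def2-SVP with the class's median added, give or take 2.6 kcal/mol: the sum lay that near in eight of ten or more of the steps counted. If nothing is added, this step's barrier at B3LYP-D3(BJ)/def2-SVP is 0.9 kcal/mol off the one at ωB97M-V/def2-TZVP; the sum with the median, 31.6 kcal/mol, is 1.7 kcal/mol off, within the allowance; for this one step adding the median widens the miss; that allowance is the span's longer side from the median: a step can lie beyond the end nearer the median and within the allowance. This step belongs to the 289 steps counted.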